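The azide group of `COC(=O)Cc1cc[n:1][c:2]([N:6]=[N+:8]=[N-:3])c1` sits on C2, and C2 is bonded directly to the ring nitrogen N1. Its nitrogen chain runs N6, N8, N3, with N3 at the free end. The ester-bearing methylene group stands on the ring carbon para to N1, two positions from C2. The step as drawn is `COC(=O)Cc1cc[n:1][c:2]([N:6]=[N+:8]=[N-:3])c1>>COC(=O)Cc1cc[n:1]2[c:2](c1)[n:6][n:8][n:3]2`. The step drawn here, read from left to right, is an azide-tetrazole ring closure. One new bond forms, N1-N3, and no bond breaks as drawn. The product `COC(=O)Cc1ccn2nnnc2c1` has a five-membered ring fused to the six-membered ring.

The forecaster reasoned that the lone pair on N1 would close onto N3. It reasoned that the main cost would lie in bending the azide and in losing azide and pyridine delocalization on the way to the saddle point. The forecaster judged that the ester-bearing chain would slightly reduce the nucleophilicity of N1 and that it would raise the barrier slightly. The forecaster pictured the saddle point with the azide already bent and the new ring not yet formed. It guessed one figure for the barrier and one for the N1-N3 distance from this picture.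

What does the saddle point look like? The calculation locates it with a single imaginary frequency of 269i cm-1. The charges are IAO charges and the bond orders are of Wiberg's kind, in the IAO basis, at B3LYP-D3(BJ)/def2-SVP. The optimised structure has N1-N3 at 1.99 Å at the transition state, and the same bond carries a bond order of 0.44 for N1-N3. For this distance, the forecast of 2.00 Å for N1-N3 came out 0.01 Å too long, which counts as a hit. N1-N3 has made 36% of its change in bond order. The two bonds that change in order carry a bond order of 1.18 for C2-N6 and a bond order of 2.09 for N8-N3. The new bond then reaches N1-N3 at 1.35 Å at the product end of the path. The saddle point is early, and along the path the bonds change in one stage.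

What happens to the charge on the two atoms joined by the new bond? N1 goes from a charge of -0.32 e on N1 at the reactant end of the path to a charge of -0.19 e on N1 at the transition state. N3 goes from a charge of -0.13 e on N3 at the reactant end of the path to a charge of -0.07 e on N3 at the transition state.

How high is the climb? The level is ωB97M-V/def2-TZVP//B3LYP-D3(BJ)/def2-SVP in the gas phase and the energies are given in electronic energy, unless something else is named; a barrier is counted from the minimum at the reactant end of the path. The computed path has a barrier in electronic energy above the minimum at the reactant end of the path at ωB97M-V/def2-TZVP//B3LYP-D3(BJ)/def2-SVP in the gas phase that comes to 19.8 kcal/mol. On the height of the climb, the blind forecast of 23.0 kcal/mol for the barrier in electronic energy above the minimum at the reactant end of the path at ωB97M-V/def2-TZVP//B3LYP-D3(BJ)/def2-SVP in the gas phase came out 3.2 kcal/mol too high. What does a surrounding medium do to it? Going from the gas phase to the SMD (solvation model based on density) continuum model of acetonitrile at B3LYP-D3(BJ)/def2-SVP, in electronic energy, lowers the barrier, counted from the reactant at its lowest located minimum, by 2.1 kcal/mol. Where does the step end? The two ends of the path are separated by a reaction energy in electronic energy between the minima at the two ends of the path at ωB97M-V/def2-TZVP//B3LYP-D3(BJ)/def2-SVP in the gas phase that comes to -4.9 kcal/mol.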